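Look at the structures as drawn, `O=[c:7]1[o:3][n:2][c:4](-[c:5]2ccc(C(F)(F)F)o2)[o:9]1>>O=[C:7]=[O:3].FC(F)(F)c1cc[c:5]([N:2]=[C:4]=[O:9])o1`, and ask what sits on the reacting atoms. What does C4 carry? It belongs to the ring of `O=[c:7]1[o:3][n:2][c:4](-[c:5]2ccc(C(F)(F)F)o2)[o:9]1`, a ring of five atoms: C7, O3, N2, C4 and O9. C4 is double-bonded to N2, single-bonded to O9, and joined outside that ring to C5 of a furan ring. And C5? It is bonded to the furan oxygen, to a furan carbon that bears a hydrogen, and to C4. The trifluoromethyl group stands on the furan carbon at the other side of that oxygen. What stands next to N2? You find O3 there, and N2-O3 is the only bond between nitrogen and oxygen in the molecule. C7 holds a double-bonded oxygen outside the ring and has single bonds to O3 and O9.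

Now read across the arrow. Which atoms go where? C7, O3 and the oxygen on C7 leave as carbon dioxide, `O=[C:7]=[O:3]`. The other product, `[O:9]=[C:4]=[N:2][c:5]1ccc(C(F)(F)F)o1`, carries a chain of three atoms on the furan ring: N2, C4 and O9, with double bonds from N2 to C4 and from C4 to O9. So the furan ring stands on carbon on the left of the arrow and on nitrogen on the right. Bond by bond, then: C5-N2 forms and C5-C4 breaks. N2-O3 breaks and C7-O9 breaks, and these two breaks open the ring. C4-O9 rises to a double bond, and O3-C7 rises to a double bond. You count one bond that forms, three that break and two that rise to double bonds, all in the same step. How high is the saddle point of this step?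

Each number in a solvent rests on single points at the gas-phase geometries, in electronic energy at B3LYP-D3(BJ)/def2-SVP, and is set against the gas phase; the barrier is counted from the minimum at the reactant end of the path; up to 0.5 kcal/mol counts as about the same. The calculation finds for this step a barrier of 40.3 kcal/mol in the gas phase. The conductor-like model raises the barrier by 0.3 kcal/mol in acetonitrile and raises it by 0.2 kcal/mol in toluene: both count as about the same as in the gas phase. C7 carries its double-bonded oxygen on both sides of the arrow. SMD raises the barrier by 0.1 kcal/mol in acetonitrile and raises it by 0.1 kcal/mol in toluene: both count as about the same as in the gas phase. For each solvent the two continuum models, the conductor-like one and SMD, give barriers within 0.5 kcal/mol of each other. The trifluoromethyl group stands on the same furan carbon on both sides of the arrow. Charges are IAO charges. The labelled atoms are the ring atoms C7, O3, N2, C4 and O9 of the drawn reactant plus the furan carbon C5; at them C5-N2 forms, C5-C4, N2-O3 and C7-O9 break, and C4-O9 and O3-C7 rise to double bonds. The labelled atoms bear 0.42 e more charge, whatever its sign, at the transition state than at the reactant end of the path. In every 100 steps computed alike whose labelled atoms bear over 0.10 e more charge, signs aside, at the transition state, acetonitrile in the conductor-like model lowers the barrier in 62, raises it in 17 and leaves it about the same in 21: this step belongs to the 21 with about the same barrier; in SMD acetonitrile leaves this step's barrier about the same.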